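The reaction to read is `CO[C:5](C)=[C:2]=O.C1C[CH:3]=[CH:4]1>>CO[C@:5]1(C)[C:2](=O)[C@H:4]2CC[C@@H:3]12`.

As drawn, from left to right, this step is a [2+2] cycloaddition of a ketene with an alkene to a cyclobutanone.

C5-C3 and C2-C4 are the two bonds to make, and none has to break outright: C5-C2 drops to a single bond, and C4-C3 drops to a single bond. The ketene is `CO[C:5](C)=[C:2]=O`. Its C2 is the middle carbon, double-bonded to C5 on one side and to oxygen on the other. C5 is the far end of that chain, and it carries a methoxy group and a methyl group. The alkene is cyclobutene, `[CH:3]1=[CH:4]CC1`, whose double bond C3-C4 lies in a four-membered ring; C3 and C4 each carry one hydrogen and one ring methylene. In the product, `CO[C@:5]1(C)[C:2](=O)[C@H:4]2CC[C@H:3]21`, C2 is a ketone carbon between C5 and C4. The new four-membered ring runs C5, C2, C4, C3, and it shares C3-C4 with the ring of the cyclobutene. The drawing fixes the configuration at C5, C3 and C4, the three stereocentres of the product.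

Every structure stays as optimised in the gas phase; a solvent model changes the energy alone; the zero of every barrier is the separated molecules; the barriers told here are electronic energies, all at B3LYP-D3(BJ)/def2-SVP. This step's barrier is 3.8 kcal/mol in the gas phase and 2.6 kcal/mol in a conductor-like polarizable continuum model of toluene; that makes a shift of -1.2 kcal/mol. Across the 79 steps counted in this class, the barrier shifts by a median of -1.7 kcal/mol, in eight of ten steps by -3.1 kcal/mol to -0.9 kcal/mol; this step belongs to those counted and lies within that span. As for a further step of this class, to get the barrier in the conductor-like model of toluene, take 1.7 kcal/mol off the one in the gas phase, plus or minus 1.4 kcal/mol, the span's greatest distance from the median; that margin is on the change of medium alone; the margin of this class is larger than half of its median shift (1.4 kcal/mol against 1.7 kcal/mol): in eight of ten counted steps the barrier shifts the same way, by -3.1 kcal/mol at one end and -0.9 kcal/mol at the other. For the step at hand, 3.8 kcal/mol less 1.7 kcal/mol gives 2.1 kcal/mol, beside 2.6 kcal/mol computed in the conductor-like model of toluene, a distance of 0.5 kcal/mol, inside the margin; had nothing been taken off, 1.2 kcal/mol would lie between the two.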